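`COC[S-:5].C[S:2][S:6]c1ccoc1`

Look first at the atoms that will react. S5 is drawn as an anion and sits on a methylene carbon that also bears a methoxy group. S2 carries a methyl group, and S6 sits directly on a ring carbon. That ring has five atoms, one of them oxygen. Here is the whole step as drawn: `COC[S-:5].C[S:2][S:6]c1ccoc1>>COC[S:5][S:6]c1ccoc1.C[S-:2]`.

Partner A is `COC[S-:5]`, which bears S5, and partner B is `C[S:2][S:6]c1ccoc1`, which bears S2 and S6. As drawn, from left to right, this step is a thiol-disulfide exchange, in which a thiolate attacks one sulfur of a disulfide and the other sulfur leaves as a thiolate. This calculation treats one thiolate anion and one disulfide in a continuum model of the solvent, with no explicit solvent molecule and with no thiol or added base.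

What has to change? S5-S6 forms and S6-S2 breaks, and the methyl-bearing sulfur departs with the negative charge. S5 and S2 both reach for S6, the sulfur on the ring. Several questions are now open. What do the two bonds look like at the transition state, where does that point lie on the path, which partner gives up electrons, and how high is the barrier?

Take the geometry. At the saddle point the calculation finds lengths of 2.45 Å for S5-S6 and 2.58 Å for S6-S2 at the transition state. Compare the two ends of the path, where you have an S6-S2 distance of 2.11 Å at the reactant end of the path and an S5-S6 distance of 2.11 Å at the product end of the path. Do the three sulfurs line up? The optimised structure has an angle S5-S6-S2 of 175° at the transition state.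

You need one convention for the next part: by bond order is meant the Wiberg bond order in the IAO basis, by charge the IAO charge, at B3LYP-D3(BJ)/ma-def2-SVP (with p functions on hydrogen). How far has each bond come? S5-S6 has covered 54% of the way to its product bond order at the transition state, and S6-S2 has covered 57% of the way to its product bond order. Where does this point lie between the two ends? The saddle point is central, with a synchronicity of 0.98 at the transition state.

Now follow the electrons. On the attacking sulfur you have -0.88 e on S5 at the reactant end of the path and -0.38 e on S5 at the transition state. On the departing sulfur you have -0.01 e on S2 at the reactant end of the path and -0.47 e on S2 at the transition state. Which partner is the giver? Partner A has given up 0.58 e of charge at the transition state, and partner B has taken up 0.58 e of charge at the transition state.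

Finally, the energy. Energies are given in electronic energy at ωB97M-V/def2-TZVP//B3LYP-D3(BJ)/ma-def2-SVP (with p functions on hydrogen) in a conductor-like polarizable continuum model of water and a barrier is counted from the complex of the two partners, unless something else is named; the geometries were optimised in that medium too. How high is the climb? For this step the calculation gives a barrier of 12.7 kcal/mol at ωB97M-V/def2-TZVP//B3LYP-D3(BJ)/ma-def2-SVP (with p functions on hydrogen) in a conductor-like polarizable continuum model of water, in electronic energy, above the complex of the two partners. And where does the step end? The computed path closes with a 3.1 kcal/mol reaction energy at ωB97M-V/def2-TZVP//B3LYP-D3(BJ)/ma-def2-SVP (with p functions on hydrogen) in a conductor-like polarizable continuum model of water, in electronic energy, between the minima at the two ends of the path.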